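The forecaster saw two drawn molecules, the bonds that change and the method to be used. It saw no energy, no length and no bond order from the calculation. Partner A is `CC(C)[CH:9](C)[NH2:6]`, which bears H6, N6, H9 and C9, and partner B is `[NH:5]=[C:2]=O`, which bears C2 and N5.

What do the structures require? H9 sits on C9, the carbon that also carries a methyl group, an isopropyl group and N6. H6 sits on N6. In the products the former H9 is found on C2 and the former H6 on N5. C9-H9 breaks and C2-H9 forms; N6-H6 breaks and N5-H6 forms. The reacting atoms C9, H9, C2, N5, H6 and N6 close a ring of six atoms at the transition state.

How did the forecaster reason toward a barrier? The forecaster pictured H9 travelling with hydride-like character toward C2, and it reasoned that the lone pair on N6 would help. The forecaster thought that the alkyl groups on C9 would ease the climb somewhat. It expected the step to remain costly, since a carbon-hydrogen bond would have to break while two pi systems reorganise.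

What look was expected for the transition state? The forecaster judged the energies of the two sides to be near balance, and it thought the transfer of H9 would be the slower component. It concluded that the transition state should be central. C9-H9 was expected to be stretched past its normal length, and C2-H9 was expected to stay longer than its final value.

Now the calculation, beginning with geometry. The bond that H9 leaves starts as C9-H9 at 1.11 Å at the reactant end of the path. The optimised saddle point has C9-H9 at 1.61 Å at the transition state. For this breaking bond, the forecast of 1.28 Å for C9-H9 came out 0.33 Å too short.

Where is H9 relative to its new carbon? The same structure shows C2-H9 at 1.23 Å, and the path ends with C2-H9 at 1.12 Å at the product end of the path. The blind forecast of 1.45 Å for C2-H9 at the transition state came out 0.22 Å too long.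

What of the other hydrogen? At the saddle point the calculation finds N6-H6 at 1.10 Å and N5-H6 at 1.61 Å.

How far has each bond come? A convention is needed here: bond orders are Wiberg bond orders in the IAO basis and charges are IAO charges, at B3LYP-D3(BJ)/def2-SVP. On that measure C9-H9 stands at 73% of its change in bond order at the transition state, and C2-H9 stands at 72% of its change in bond order. For the pair of bonds around H6, N6-H6 stands at 29% of its change in bond order, and N5-H6 stands at 26% of its change in bond order. As for the sequence, along the path N6-H6 lags behind C9-H9, and along the path N5-H6 lags behind C2-H9. The forecaster's guess that the transfer of H9 would be the slower component does not hold.

Where does that place the saddle point along the path? On average the four forming and breaking bonds stand at 50% of their change in bond order at the transition state. On the position, the blind forecast that the transition state would be central holds: this is a central transition state.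

How much charge passes between the molecules? In the calculation partner A has given up 0.48 e of charge at the transition state.

How high is the climb? The convention for the energies comes in at this point: barriers are counted from the complex of the two partners; unless something else is named they are given in electronic energy, in the gas phase, at M06-2X/def2-TZVP//B3LYP-D3(BJ)/def2-SVP. The two ends of the path are separated by a -1.6 kcal/mol reaction energy in electronic energy between the minima at the two ends of the path at M06-2X/def2-TZVP//B3LYP-D3(BJ)/def2-SVP in the gas phase. One computed result is a barrier of 28.6 kcal/mol in electronic energy above the separated molecules at B3LYP-D3(BJ)/def2-SVP in the gas phase. The reference value is a barrier of 42.1 kcal/mol in electronic energy above the complex of the two partners at M06-2X/def2-TZVP//B3LYP-D3(BJ)/def2-SVP in the gas phase. Against that number, the blind forecast of 33.0 kcal/mol for the barrier in electronic energy above the complex of the two partners at M06-2X/def2-TZVP//B3LYP-D3(BJ)/def2-SVP in the gas phase came out 9.1 kcal/mol too low.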